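In `CCO[C@:6]1(C)[CH:7]=[CH:1][O:5]1>>CCO/[C:6](C)=[CH:7]/[CH:1]=[O:5]` the bond that has to be broken is O5-C6, and the three other changes are changes of order in bonds that are already there: O5-C1, C7-C6 and C1-C7. As drawn, from left to right, this step is a four-electron ring opening of a 2H-oxete. The reactant is a four-membered ring of O5, C1, C7 and C6, closed by the single bond between O5 and C6. O5 is the ring oxygen and carries two single bonds, one to C1 and one to C6. C1 and C7 are joined by the one double bond of the ring, and each of these two carbons bears one hydrogen. C6 is the saturated ring carbon. It bears four different substituents: the ethoxy group through its oxygen, a methyl group, O5 and C7. It is therefore a stereocentre, drawn with one configuration. C1 and C7 carry no substituent beyond their hydrogens. The step has one reactant and one product, of the same formula, so every atom of the ring stays in the molecule. When O5-C6 breaks, the ring is gone, and an open chain runs from C6 through C7 and C1 to O5. C7-C6 rises to a double bond, O5-C1 rises to a double bond, and C1-C7 drops to a single bond. The product is an open-chain aldehyde with its carbonyl group at C1. C6 is now an alkene carbon bearing the ethoxy and methyl groups, no longer a stereocentre, and the ethoxy group and C1 are drawn on opposite sides of the new double bond. The geometries come from B3LYP-D3(BJ)/def2-SVP; the barriers, electronic energies in the gas phase, count from the reactant at its lowest located minimum. This step's barrier is 14.5 kcal/mol at M06-2X/def2-TZVP and 12.2 kcal/mol at ωB97M-V/def2-TZVP: it moves by -2.3 kcal/mol. The class's own record, 206 steps computed alike: a median move of -2.7 kcal/mol, eight of ten from -3.1 kcal/mol to -2.3 kcal/mol: this step lies at the upper edge of that span. Add the class's median to a barrier at M06-2X/def2-TZVP: in eight of ten or more of these steps the sum lay within 0.4 kcal/mol of the barrier at ωB97M-V/def2-TZVP; on a next step of the class allow for as much. This step's own sum, 11.8 kcal/mol, misses its barrier at ωB97M-V/def2-TZVP by 0.4 kcal/mol: within the allowance.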